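`Fc1ccc([N:8]=[N+:6]=[N-:3])cc1.CS[C:4]#[CH:7]>>CS[c:4]1[n:8](-c2ccc(F)cc2)[n:6][n:3][cH:7]1`

`Fc1ccc([N:8]=[N+:6]=[N-:3])cc1.C[C:4]#[CH:7]>>C[c:4]1[n:8](-c2ccc(F)cc2)[n:6][n:3][cH:7]1`

As drawn, from left to right, either reaction is a 1,3-dipolar cycloaddition of an azide to an alkyne.

The azide stays the same in both reactions: a para-fluorophenyl ring carries a chain of three nitrogens, N8, N6 and N3, bonded to the ring through N8. One end of the alkyne stays the same too: C7 carries a hydrogen and is triple-bonded to C4. In both reactions two new bonds form, N8-C4 and N3-C7, and these close a five-membered ring of N8, N6, N3, C7 and C4. No bond breaks as drawn: the three nitrogens stay linked in a row and C4 stays bonded to C7, now as part of the ring. The one group that is changed sits on C4, an atom that gains a bond. In the methylthio member C4 carries a sulfur atom with a methyl group on it; in the methyl member C4 carries a methyl group directly. The products are triazoles. In each, N8 bears the para-fluorophenyl ring, C4 next to it bears the changed group, and C7 keeps its hydrogen and is bonded to N3.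

All barriers here are electronic energies in the gas phase; gaps of 1.0 kcal/mol or less are left uncalled; both members' barriers are counted from the separated molecules; no structure is optimised anew for either level: the geometries are those of B3LYP-D3(BJ)/def2-SVP. At M06-2X/def2-TZVP one finds a barrier of 21.3 kcal/mol for the methylthio member and of 22.8 kcal/mol for the methyl member: the methylthio member has the lower barrier, by 1.5 kcal/mol. The barriers at ωB97M-V/def2-TZVP are 18.8 kcal/mol for the methylthio member and 20.3 kcal/mol for the methyl member; the methylthio member's is the lower by 1.5 kcal/mol. With the change of level the methylthio member's barrier moves by -2.5 kcal/mol and the methyl member's by -2.5 kcal/mol; the gap, the methyl member's barrier less the methylthio member's, stays at +1.5 kcal/mol: unchanged to the tenth. For the 510 pairs counted in this class, which 385 reactions make up, barriers move by 2.6 kcal/mol in the median, gaps by 0.1 kcal/mol, each taken without its sign; in eight of ten pairs the gap moves by 0.3 kcal/mol at most; among the 275 pairs with a called gap at M06-2X/def2-TZVP the order is the same at ωB97M-V/def2-TZVP for 258, the other way round for none and too close to call for 17; this pair is one of those counted. For a further pair of this class, what the gap is at M06-2X/def2-TZVP serves as the estimate at ωB97M-V/def2-TZVP, and eight of ten stay within 0.3 kcal/mol of that; a single barrier is another matter: its median move, 2.6 kcal/mol, is at least twice the gap's, 0.1 kcal/mol; none of these numbers says how accurate either level is. This pair's own move of the gap, 0.0 kcal/mol, lies within the 0.3 kcal/mol that covers eight cases of ten; the pair's order holds: the methylthio member has the lower barrier at M06-2X/def2-TZVP and at ωB97M-V/def2-TZVP.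

How often such an estimate holds was counted on some computed cases of the class; for further cases it may hold less often.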